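In `C[N+:6](C)([CH2:2][CH3:1])[CH-:7]C#N>>[CH2:1]=[CH2:2].C[N:6](C)[CH2:7]C#N`, the bond to be made is H1-C7, and the bonds to be broken are H1-C1 and C2-N6. The step drawn here, read from left to right, is an alpha',beta elimination of a free ammonium ylide over five centres, the ylide carbon taking the beta hydrogen, giving an alkene and a tertiary amine. In the ylide `[CH3:1][CH2:2][N+:6](C)(C)[CH-:7]C#N`, N6 carries a positive formal charge and bears two methyl groups, the ethyl group through C2, and C7. C7 carries a negative formal charge, one hydrogen and the cyano group. C1 is the methyl end of the ethyl group, and H1 is one of its three hydrogens. C1-C2 rises to a double bond, and the alkene is `[CH2:1]=[CH2:2]`. The amine `C[N:6](C)[CH2:7]C#N` has no formal charge on N6 or C7, and C7 bears the former H1, its original hydrogen and the cyano group. The level is B3LYP-D3(BJ)/def2-SVP throughout, and the kind of energy is electronic; every barrier is taken from the reactant at its lowest located minimum; every structure stays as optimised in the gas phase; a solvent model changes the energy alone. This step's barrier is 15.5 kcal/mol in the gas phase and 23.1 kcal/mol in a conductor-like polarizable continuum model of acetonitrile: a change of +7.6 kcal/mol. With 35 steps of this class counted, the median of the shifts is +6.3 kcal/mol, and +4.5 kcal/mol to +7.9 kcal/mol is the span of eight in ten; this step, itself counted, lies within that span. With a further step of the class in view, its barrier in the gas phase plus 6.3 kcal/mol stands for the one in the conductor-like model of acetonitrile, the margin being 1.8 kcal/mol (so far does the span reach from its median); the margin tells how well the one medium's barrier can stand in for the other's, nothing on the continuum model's accuracy. This step's barrier by the rule is 15.5 kcal/mol plus 6.3 kcal/mol, which is 21.8 kcal/mol; the barrier computed in the conductor-like model of acetonitrile is 23.1 kcal/mol, and that leaves 1.3 kcal/mol, inside the margin; without the 6.3 kcal/mol of the rule the gap is 7.6 kcal/mol. On the same geometries the more reliable ωB97M-V/def2-TZVP gives this step a gas-phase barrier of 26.0 kcal/mol.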